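`C[C@H]1[C@H](CO)[C@@:1]2(C)[N:7]=[N:2][C@@H:8]1[N:5]=[N:4]2`

A: Start at the two bridgeheads of the cage. C1 carries a methyl group and C8 carries a hydrogen. The ring carbon next to C1 bears a hydroxymethyl group, and the ring carbon next to C8 bears a second methyl group.

B: What joins C1 to C8?

A: Three bridges: N7 and N2, then N4 and N5, then those two ring carbons. Each nitrogen pair is joined by a double bond.

B: And the step as drawn?

A: It runs as `C[C@H]1[C@H](CO)[C@@:1]2(C)[N:7]=[N:2][C@@H:8]1[N:5]=[N:4]2>>C[C@H]1[C@H](CO)[C:1](C)=[N:7][N:2]=[CH:8]1.[N:5]#[N:4]`. As drawn, from left to right, this step is a retro-Diels-Alder loss of dinitrogen from the bicyclic adduct of an azine and an alkene.

B: Which bonds change?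

A: C1-N4 and N5-C8 break, so N4 and N5 leave as dinitrogen. C1-N7 rises to a double bond, and so does C8-N2, while N2-N7 drops to a single bond and N4-N5 rises to a triple bond. The two methyl groups and the hydroxymethyl group keep all their bonds as drawn.

B: Does the other nitrogen pair stay in place?

A: N7 and N2 stay between the bridgeheads. The ring left behind has six atoms as drawn.

B: What would one look for in these structures before any number?

A: From the structures alone the forecaster reasoned that the strong triple bond of dinitrogen and a gain in conjugation would give the step a large driving force. It reasoned that dinitrogen would be so favourable a leaving fragment that the barrier should be held down.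

B: Should the two bridgeheads behave alike?

A: They should differ. The forecaster expected C1-N4 to lengthen ahead of N5-C8, since the fully substituted C1 should stabilise radical or cationic character better than C8 could.

B: And the place of the saddle, and the shape of the path?

A: The forecaster judged that so strongly downhill a step should reach its transition state early. It reasoned that both bonds would be breaking in a single transition state and that the path would run in one stage.

B: Then let us walk the path. What are the terms?

A: What follows is electronic energy at B3LYP-D3(BJ)/def2-SVP in the gas phase wherever nothing else is named, with each barrier counted from the minimum at the reactant end of the path. By bond order is meant the Wiberg bond order in the IAO basis, by charge the IAO charge.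

B: Which atoms do I watch?

A: Watch the bridgeheads and their bonds to the departing nitrogen pair, where at 1% of the stretch of the path in which the bonds change the electronic energy at B3LYP-D3(BJ)/def2-SVP in the gas phase is 1.7 kcal/mol above the minimum at the reactant end of the path, with C1-N4 at 1.54 Å (bond order 0.90), N5-C8 at 1.51 Å (0.93).

B: How high is the saddle?

A: The calculation arrives at a 10.1 kcal/mol barrier in electronic energy above the minimum at the reactant end of the path at B3LYP-D3(BJ)/def2-SVP in the gas phase. Beside it stands a 13.1 kcal/mol barrier in electronic energy above the minimum at the reactant end of the path at ωB97M-V/def2-TZVP//B3LYP-D3(BJ)/def2-SVP in the gas phase. On the height, the blind forecast of 21.0 kcal/mol for the barrier in electronic energy above the minimum at the reactant end of the path at B3LYP-D3(BJ)/def2-SVP in the gas phase came out 10.9 kcal/mol too high.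

B: Where on the path does the saddle stand?

A: The transition state comes at 30% of the stretch of the path in which the bonds change. The blind forecast that the transition state would be early does not hold: judged by how far the bond changes have come, the transition state is central.

B: In what sequence do C1-N4 and N5-C8 change?

A: At the transition state, C1-N4 and N5-C8 are about equally far along. C1-N4 is half changed at 34% of the stretch of the path in which the bonds change, and N5-C8 is half changed at 36% of that stretch. Turning to the sequence, the blind forecast that C1-N4 would change before N5-C8 along the path stays open: the calculation does not settle it.

B: Is there a second event along the path?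

A: For the shape of the profile, the forecast that the path would run in one stage holds: along the path the bonds change in one stage.

B: What do the two carbon-nitrogen bonds look like past the saddle?

A: Next in the calculation, at 52% of the stretch of the path in which the bonds change the electronic energy at B3LYP-D3(BJ)/def2-SVP in the gas phase is 2.7 kcal/mol above the minimum at the reactant end of the path, with C1-N4 at 2.07 Å (bond order 0.24), N5-C8 at 2.02 Å (0.28). The point at 52% of that stretch is not the path's end: its energy stands 35.4 kcal/mol above the minimum at the product end of the path. The step has a reaction energy in electronic energy between the minima at the two ends of the path at B3LYP-D3(BJ)/def2-SVP in the gas phase that comes to -32.7 kcal/mol.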